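`C/[C:6](=[CH:5]/[C:9](C(F)(F)F)=[O:8])[O:7][C:3](=O)c1ccc(Cl)cc1`

Start with the groups around the atoms that react. C3 is the carbonyl carbon of a para-chlorobenzoyl group: it carries its own doubly bonded oxygen, the chlorinated benzene ring and O7. O7 sits on C6, and C6 also carries a methyl group and a double bond to C5. C5 carries one hydrogen and joins on to C9. C9 is a ketone carbon: O8 is its carbonyl oxygen, and a trifluoromethyl group sits on it as well.

So the reactant, `C/[C:6](=[CH:5]/[C:9](=[O:8])C(F)(F)F)[O:7][C:3](=O)c1ccc(Cl)cc1`, is the para-chlorobenzoate ester of the enol form of a diketone. The ester oxygen stands at the methyl end of the chain, and the other end is a trifluoromethyl ketone. Read along the chain O7, C6, C5, C9, O8 and you have five atoms with an oxygen at each end, and the benzoyl carbon C3 is attached at the O7 end.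

In this reaction the benzoyl group changes oxygens: O8-C3 forms and O7-C3 breaks. Along the chain the double bonds change places. C9-C5 rises to a double bond, C6-O7 rises to a double bond, O8-C9 drops to a single bond and C5-C6 drops to a single bond.

The product is `C[C:6](=[O:7])/[CH:5]=[C:9](\[O:8][C:3](=O)c1ccc(Cl)cc1)C(F)(F)F`, an isomer of the reactant. C6 keeps its methyl group and is now the carbon of an acetyl group on C5, with O7 as a plain ketone oxygen. C5 keeps its hydrogen. C9 keeps the trifluoromethyl group and now bears the ester oxygen O8. The para-chlorobenzoyl group, its ring and chlorine unchanged, ends up on O8, at the trifluoromethyl end of the chain.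

As drawn, this reaction is a 1,5-shift of an acyl group between the two oxygens of an enol ester of a 1,3-dicarbonyl compound; a card of that class is counted over 35 such reactions that we have computed ourselves, each with a path that joins its two ends; all of them start from an enol formate, acetate or other ester formed at the acetyl group of a 1,3-diketone, or an enol acetate formed at the formyl group of a 3-oxoaldehyde, and have 14 to 23 non-hydrogen atoms in all; the same holds of this reaction, which is not one of them. At ωB97M-V/def2-TZVP//B3LYP-D3(BJ)/def2-SVP in the gas phase, all energies are electronic; a barrier counts from the minimum at the reactant end of the path. From 12.4 kcal/mol to 16.6 kcal/mol run the middle eight tenths of the card's barriers; their median, 14.5 kcal/mol, is what the card estimates for this reaction. The card's test on itself: each member is left out in turn and given the median of the others; the mean absolute error is 1.1 kcal/mol, and 77% of the estimates lie within two kcal/mol. This reaction's calculated barrier is 18.0 kcal/mol. That lies over the upper end of the span of the card's middle eight tenths. The estimate came out 3.5 kcal/mol too low, a miss larger than the card's mean error of 1.1 kcal/mol. At the saddle point, for O8-C3 the card's middle eight tenths run from 1.67 Å to 1.78 Å; the median of all, 1.75 Å, is the estimate; the calculated length, 1.79 Å, lies 0.04 Å from it; for O7-C3 the card's middle eight tenths run from 1.68 Å to 1.80 Å; the median of all, 1.76 Å, is the estimate; the calculated length, 1.79 Å, lies 0.03 Å from it. As judged by how far its bonds have changed, the saddle point is central.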